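When `O=C=CF` meets `O=CCC1OCCO1`, which lactone has the lower barrier in front of it, the cis or the trans?

Let us begin with what you can read from the drawing, and leave the energies aside for now. The first molecule, labelled, is `O=[C:7]=[CH:8]F`. Look at its two carbons: C7 holds an oxygen by a double bond, and C8 holds a hydrogen and the fluorine. The second molecule, labelled, is `C1COC(C[CH:3]=[O:4])O1`. The carbon and the oxygen of its aldehyde group are C3 and O4, and a methylene group joins C3 to a five-membered ring with two oxygens in it. That ring comes through the reaction untouched.

What has to happen? Two bonds form, C8-C3 and C7-O4. C8-C7 drops to a single bond, and C3-O4 drops to a single bond. The drawn product holds a four-membered ring, a lactone. You can write the whole change, with its labels, as `O=[C:7]=[CH:8]F.C1COC(C[CH:3]=[O:4])O1>>O=[C:7]1[C@H:8](F)[C@@H:3](CC2OCCO2)[O:4]1`.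

Both paths make and change the same bonds. Where, then, is the fork? It lies in the name of the product. The trans lactone path ends at `O=[C:7]1[C@H:8](F)[C@@H:3](CC2OCCO2)[O:4]1`, and the cis lactone path ends at `O=[C:7]1[C@@H:8](F)[C@@H:3](CC2OCCO2)[O:4]1`. Compare the two strings atom by atom and you find one difference, the arrangement at C8, the carbon with the fluorine.

That leaves three things open. How long are the two new bonds at each transition state? How high is each barrier? And which atoms carry a different charge in the two transition states?

One convention before we measure: by bond order is meant the Wiberg bond order in the IAO basis, by charge the IAO charge, at B3LYP-D3(BJ)/def2-SVP.

Follow the trans lactone path to its saddle point. What stands between the reacting atoms there? The optimised structure has 2.46 Å for C8-C3 and 1.74 Å for C7-O4 at the transition state of the trans lactone path. Now walk the other path the same way, and you arrive at 2.37 Å for C8-C3 and 1.86 Å for C7-O4 at the transition state of the cis lactone path. And how far has each path come overall? The transition state is early in both paths.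

Now for the height of the barriers, and a word on what we count. What follows is electronic energy at ωB97M-V/def2-TZVP on geometries from B3LYP-D3(BJ)/def2-SVP in the gas phase wherever nothing else is named, with each barrier counted from the separated molecules. What do the two paths come to? From the cis lactone path to the trans lactone path the barrier in electronic energy above the separated molecules at ωB97M-V/def2-TZVP//B3LYP-D3(BJ)/def2-SVP in the gas phase goes down by 3.2 kcal/mol, from 13.2 kcal/mol to 10.0 kcal/mol. For this pair, the trans lactone path is favoured over the cis lactone path, of the paths computed. You can set a second pair of barriers beside these, and there the barrier in electronic energy above the separated molecules at B3LYP-D3(BJ)/def2-SVP in the gas phase on the cis lactone path, 8.6 kcal/mol, is higher than that on the trans lactone path, 4.4 kcal/mol. And the lactones themselves? The reaction energy in electronic energy between the separate, relaxed molecules of the two sides at ωB97M-V/def2-TZVP//B3LYP-D3(BJ)/def2-SVP in the gas phase on the trans lactone path, -47.7 kcal/mol, is lower than that on the cis lactone path, -45.8 kcal/mol.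

Which atoms set the two transition states apart? Start with the carbons C3 and C7. The two paths are about the same in the charge on C7 and the charge on C3, all at the transition state. Turn next to O4, the oxygen that is bonding to C7. The charge on O4 at the transition state of the cis lactone path, -0.39 e, is more negative than that at the transition state of the trans lactone path, -0.33 e. Then comes C8, the carbon with the fluorine, which is bonding to C3. The charge on C8 at the transition state of the trans lactone path, -0.06 e, is more negative than that at the transition state of the cis lactone path, -0.01 e.

Does the charge on C8 at the transition state go along with the barrier here?

In this pair the lower barrier in electronic energy above the separated molecules at ωB97M-V/def2-TZVP//B3LYP-D3(BJ)/def2-SVP in the gas phase goes with the more negative charge on C8 at the transition state.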